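We begin with what the forecaster had in front of it: the structures, the bonds that change, the level and the medium, and of the calculation not one number. We write the step on the board as `O=C(c1ccncc1)N1C[C@@H]2C[C@H](C1)[N:9](CCC[CH2:1][Br:4])C2>>O=C(c1ccncc1)N1C[C@@H]2C[C@H](C1)[N+:9]1(CCC[CH2:1]1)C2.[Br-:4]`. In the reactant, N9 sits in the bridged bicyclic core, bonded to two ring carbons and to a chain of four carbons. C1 stands at the far end of that chain and bears Br4. The other ring nitrogen carries a carbonyl group, and the carbonyl group is joined to a pyridine ring. N9-C1 forms and C1-Br4 breaks. The product as drawn has a new five-membered ring and a positive formal charge on nitrogen, with bromide beside it. The step is a ring closure in which an amine displaces bromide from its own chain.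

Let us think along with the forecaster for a moment. The forecaster reasoned that a neutral molecule gives an ion pair here. It reasoned that the growing charge would have nothing around it to stabilise it. The forecaster judged that a primary carbon and a good leaving group would lower the barrier. The forecaster thought the bicyclic framework would leave the lone pair on N9 exposed and make it a good nucleophile. The forecaster expected a bent approach at C1 to add a cost, since a five-membered closure would not reach a linear one. From these opposing pulls the forecaster concluded on one figure for the barrier. The forecaster reasoned that C1-Br4 would have to stretch far for the charge separation to pay off. The forecaster thought N9-C1 would be clearly longer at the transition state than in the product, and that the ring constraint would favour a compact contact.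

We clear a corner of the board for the calculation. The neural network potential OrbMol v2 yielded the energies and coordinates. Now the energies: the zero is the minimum on the reactant side, with gas-phase electronic energy, except where stated. The calculation gives a 25.2 kcal/mol barrier. The blind forecast of 24.0 kcal/mol for the barrier turned out 1.2 kcal/mol too low. Beside it we write a 1.8 kcal/mol reaction energy, between the path's two minima, where the products stay together as an ion pair. The path was traced from one initial conformer.

How far have the two bonds changed at the transition state? The Wiberg bond orders come from GFN2-xTB. We note an N9-C1 bond order of 0.37 in the transition state and a C1-Br4 bond order of 0.52.

Let us take the lengths one bond at a time. For the bond to bromine, the optimised structures have C1-Br4 measuring 1.95 Å at the reactant end of the path and C1-Br4 measuring 2.53 Å at the saddle. The guess of 2.55 Å for C1-Br4 ended up 0.02 Å too long. On the nitrogen side, we put down N9-C1 measuring 1.51 Å at the product end and N9-C1 measuring 1.97 Å at the saddle point. The guess of 2.03 Å for N9-C1 was 0.06 Å too long. The potential imitates ωB97M-V in def2-TZVPD. The uphill reaction energy belongs to the gas phase. A polar solvent stabilises the ammonium and bromide ions, and there such a ring closure runs downhill.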